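`FC(F)[CH2:1][OH:8].C/[CH:3]=[N:9]/C>>FC(F)[CH:1]=[O:8].C[CH2:3][NH:9]C`

`C1CC1[CH2:1][OH:8].C/[CH:3]=[N:9]/C>>C1CC1[CH:1]=[O:8].C[CH2:3][NH:9]C`

Each of the two reactions drawn here, read from left to right, is an uncatalysed transfer of two hydrogens from an alcohol to an imine.

The imine is common to both reactions: C3 carries a methyl group and one hydrogen, N9 carries a methyl group, and a double bond joins the two atoms. The other partner is in each case a primary alcohol, in which C1 holds H1 and the oxygen O8, and O8 holds H8. In the difluoromethyl member and the cyclopropyl member alike, the bonds H1-C3 and H8-N9 form, while the bonds H1-C1 and O8-H8 break. C1-O8 rises to a double bond, and C3-N9 drops to a single bond. The one group that is changed sits directly on C1, an atom whose bond to H1 breaks: a difluoromethyl group in the one member, a cyclopropyl group in the other. Each alcohol becomes its aldehyde, and the imine becomes the secondary amine ethylmethylamine.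

The level and the medium stay the same throughout: B3LYP-D3(BJ)/def2-SVP, in the gas phase; both kinds of energy rest on the geometries computed at B3LYP-D3(BJ)/def2-SVP, and the harmonic frequencies are computed there too; either member's barrier starts from the separated molecules; a gap is called only where it is larger than 1.0 kcal/mol; for the free energies every molecule counts as an ideal gas at 1 atm and 298.15 K; two freely moving molecules have become one body at the saddle point, which trades translation and rotation for vibration, and the free energy counts this trade where the electronic energy does not.

For the difluoromethyl member the barrier in electronic energy is 17.1 kcal/mol, for the cyclopropyl member it is 19.5 kcal/mol; the gap is 2.4 kcal/mol, and the lower barrier is the difluoromethyl member's.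

The barriers in free energy are 28.3 kcal/mol for the difluoromethyl member and 29.6 kcal/mol for the cyclopropyl member: the two lie 1.3 kcal/mol apart, and the difluoromethyl member has the lower barrier.

The difluoromethyl member's barrier moves by +11.2 kcal/mol from electronic energy to free energy, the cyclopropyl member's by +10.1 kcal/mol; the gap, the cyclopropyl member's barrier less the difluoromethyl member's, goes from +2.4 kcal/mol to +1.3 kcal/mol: a move of 1.1 kcal/mol.

Among 166 counted pairs that 154 reactions of the class form, the sizes of the moves have these medians: 10.4 kcal/mol for a barrier, 0.5 kcal/mol for a gap; for eight of ten gaps the move is 0.9 kcal/mol or less; the order that is called in electronic energy, in 95 pairs, stands in free energy in 77, is turned round in none and is too close to call in 18; the count takes in this pair too.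

Where a further pair of the class comes in, the gap in free energy is estimated as the gap in electronic energy, plus or minus 0.9 kcal/mol in eight cases of ten; the barriers themselves move at least twice as far: 10.4 kcal/mol in the median against 0.5 kcal/mol; these numbers leave aside how near the harmonic treatment comes to the truth.

The gap of this pair moves by 1.1 kcal/mol, which lies beyond the 0.9 kcal/mol that covers eight cases of ten; the difluoromethyl member has the lower barrier in electronic energy and in free energy alike: the order holds.

How often such an estimate holds was counted on some computed cases of the class; for further cases it may hold less often.

Outside that comparison, on the same geometries, the more reliable ωB97M-V/def2-TZVP gives electronic barriers of 28.2 kcal/mol for the difluoromethyl member and 29.6 kcal/mol for the cyclopropyl member. In free energy, by the same corrections as above, they become 39.4 kcal/mol for the difluoromethyl member and 39.7 kcal/mol for the cyclopropyl member, so there the two barriers are too close to rank.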